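Exam question: in the step `Clc1cccc([CH2:5][C:7]Cl)c1>>Clc1cccc(/[CH:5]=[CH:7]/Cl)c1`, what happens at the reacting atoms C5 and C7, and how does this step stand in its class?

The groups at the reacting atoms can be read from the left side, `Cl[C:7][CH2:5]c1cccc(Cl)c1`: C7 has two neighbours, a chlorine atom and C5, and C5 has four, namely C7, the aromatic ring and two hydrogens, one of which is H5. The right side is `Cl/C=C/c1cccc(Cl)c1`. The step drawn here, read from left to right, is a 1,2-shift of hydrogen in a singlet carbene.

The reactant is a chlorocarbene whose divalent carbon C7 is joined through the methylene carbon C5 to a benzene ring, and that ring has a chlorine atom meta to the ring carbon bearing C5. The product is an alkene with chlorine on one end of its double bond and the same ring on the other. H5 passes from C5 to C7. The H5-C7 bond is new on the product side, and the H5-C5 bond is gone. C5-C7 rises to a double bond. In the product, C7 bears chlorine and the former H5, and C5 bears the ring and the remaining hydrogen. The chlorine atom and the ring are drawn trans across C5-C7.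

Both levels are run on one set of geometries, from B3LYP-D3(BJ)/def2-SVP; all energies are electronic energies in the gas phase; each reaction energy is taken between the reactant and the product, each at its lowest located minimum. The reaction energy of this step is -64.1 kcal/mol at B3LYP-D3(BJ)/def2-SVP, -62.5 kcal/mol at B3LYP-D3(BJ)/def2-TZVP; that is a shift of +1.6 kcal/mol. Among the 117 steps counted for this class, the shift has a median of +1.5 kcal/mol, eight of ten from +0.7 kcal/mol to +2.2 kcal/mol; this step is among those counted and lies inside that span. For a further step in this class, add 1.5 kcal/mol to the value at B3LYP-D3(BJ)/def2-SVP, and the result estimates its reaction energy at B3LYP-D3(BJ)/def2-TZVP; the margin is 0.8 kcal/mol (how far the span above reaches from its median); what the margin covers is the shift's spread among the counted steps, not the error of either level. On this step: -64.1 kcal/mol plus 1.5 kcal/mol gives -62.6 kcal/mol; at B3LYP-D3(BJ)/def2-TZVP the calculation gives -62.5 kcal/mol, 0.1 kcal/mol away, inside the margin.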